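Start with what you can read off the drawing, the groups on and next to the reacting atoms: `COC(=O)C[C:6]#[N+:5][S-:3].CO[C:9](C)=[CH2:7]>>COC(=O)C[C:6]1=[N:5][S:3][C@@:9](C)(OC)[CH2:7]1`. As drawn, from left to right, this step is a 1,3-dipolar cycloaddition of a nitrile sulfide to an alkene.

Take the left-hand molecule, `COC(=O)C[C:6]#[N+:5][S-:3]`. What do you find at its reacting end? S3 carries the formal negative charge and is bound to N5, which carries the formal positive charge, and N5 is triply bound to C6. Next to C6 stands a methylene carbon, and that carbon carries a methyl ester group. Now the partner, `[CH2:7]=[C:9](C)OC`. What sits on its double bond? C7 is a bare methylene end with two hydrogens, and C9 bears a methyl group and a methoxy group. Which atoms meet? Two bonds form: C6-C7 closes at one end, and S3-C9 closes at the other. C7-C9 drops to a single bond, and C6-N5, triple on the left, is double on the right. In the product, `COC(=O)C[C:6]1=[N:5][S:3][C@@:9](C)(OC)[CH2:7]1`, the atoms C6, N5, S3, C9 and C7 make up a five-membered ring, the drawing shows no formal charges, and C9 is a stereocentre holding S3, C7, the methyl group and the methoxy group.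

Barriers are told in electronic energy, at B3LYP-D3(BJ)/def2-SVP; each barrier stands above the separated molecules; the geometries are those optimised in the gas phase, and a solvent model enters by single-point energies on them. In the gas phase this step's barrier is 2.5 kcal/mol; in a conductor-like polarizable continuum model of toluene it is 3.8 kcal/mol; that makes a shift of +1.3 kcal/mol. Among the steps counted for the class, 570 in all, the barrier shifts by a median of +1.4 kcal/mol, in eight of ten steps by +0.9 kcal/mol to +2.3 kcal/mol; this step, itself counted, lies within that span. If a further step of this class is in question, to get the barrier in the conductor-like model of toluene, add 1.4 kcal/mol to the one in the gas phase, the margin being 0.9 kcal/mol, the farthest that the span runs from its median; the margin tells how well the one medium's barrier can stand in for the other's, nothing on the continuum model's accuracy; with 0.9 kcal/mol of margin on 1.4 kcal/mol, eight cases of ten share the sign of the shift, while its size runs from +0.9 kcal/mol to +2.3 kcal/mol. For the step at hand, 2.5 kcal/mol plus 1.4 kcal/mol gives 3.9 kcal/mol, beside 3.8 kcal/mol computed in the conductor-like model of toluene, a distance of 0.1 kcal/mol, inside the margin; with nothing added the gap would be 1.3 kcal/mol.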